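Which bonds have to be made and which broken to get across this reaction, `[CH2:5]=[O+:4][O-:8].COC(=O)[C:6](OC(C)=O)=[CH2:7]>>COC(=O)[C@@:6]1(OC(C)=O)[CH2:5][O:4][O:8][CH2:7]1`?

The step drawn here, read from left to right, is a 1,3-dipolar cycloaddition of a carbonyl oxide to an alkene.

Start with the new bonds, and you count two: C5-C6 and O8-C7. And what is gone? Of the drawn bonds, none is lost outright: C5-O4 drops to a single bond, and C6-C7 drops to a single bond. Now take each molecule in turn. What is `[CH2:5]=[O+:4][O-:8]`? You have a chain of three heavy atoms: C5 is a methylene end with its two hydrogens, double-bonded to O4, which bears the positive formal charge, and O8 at the other end bears the negative one. What about the partner, `[CH2:7]=[C:6](OC(C)=O)C(=O)OC`? It has a methylene end at C7, and its other alkene carbon, C6, carries two groups: a methoxycarbonyl group and an acetoxy group, bound through its oxygen. And the product side? There you find one neutral molecule, `COC(=O)[C:6]1(OC(C)=O)[CH2:5][O:4][O:8][CH2:7]1`, with a five-membered ring that holds two neighbouring oxygens. In it C6 bears the methoxycarbonyl and acetoxy groups and stands between the methylene carbons C5 and C7.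

By reaction energy is meant the difference between the separate, relaxed molecules of the two sides; all energies are electronic energies in the gas phase; one set of geometries, optimised at B3LYP-D3(BJ)/def2-SVP, serves both levels.

This step's reaction energy reads -66.3 kcal/mol at B3LYP-D3(BJ)/def2-SVP and -59.4 kcal/mol at B3LYP-D3(BJ)/def2-TZVP, a shift of +6.9 kcal/mol.

Among the 241 steps counted for this class, the same change of level shifts the reaction energy by +7.1 kcal/mol in the median, by +6.5 kcal/mol to +8.1 kcal/mol in eight of ten; this step, one of those counted, lies inside that span.

On a further step of the class, its reaction energy at B3LYP-D3(BJ)/def2-SVP plus 7.1 kcal/mol stands for the one at B3LYP-D3(BJ)/def2-TZVP, with a margin of 1.0 kcal/mol, that span's farthest reach from its median; it is the shift's spread that the margin measures: how near either level comes to the true value is another matter.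

On this step: -66.3 kcal/mol plus 7.1 kcal/mol gives -59.2 kcal/mol; the value computed at B3LYP-D3(BJ)/def2-TZVP is -59.4 kcal/mol, 0.2 kcal/mol away, inside the margin. With the geometries unchanged, a better level, ωB97M-V/def2-TZVP, gives this step a reaction energy of -70.8 kcal/mol.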